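`CCC(=O)c1cccc[c:8]1[O:7]/[C:5](C)=[N:9]/C>>CCC(=O)c1cccc[c:8]1[N:9](C)[C:5](C)=[O:7]`

`C/[N:9]=[C:5](\C)[O:7][c:8]1ccccc1Cl>>C[N:9]([C:5](C)=[O:7])[c:8]1ccccc1Cl`

Each of the two reactions drawn here, read from left to right, is a Chapman rearrangement.

One substituent on the benzene ring separates the two: a propanoyl group in the propanoyl member, a chloro group in the chloro member. Everything else in the drawings is shared. That substituent stands on the ring carbon next to C8, and none of its own bonds is among those that form or break. In the chloro member it is a single chlorine atom bonded straight to the ring. In the propanoyl member the ring carbon holds the carbonyl carbon of a three-carbon acyl chain, and this ketone is drawn unchanged on both sides.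

Each reactant is an aryl imidate. Reading along the chain: the ring carbon C8 holds O7, O7 is bonded to C5, C5 carries a methyl group and is double-bonded to N9, and N9 carries a methyl group of its own. In both members, C8-N9 forms and C8-O7 breaks, which takes the ring from oxygen to nitrogen. O7-C5 rises to a double bond and C5-N9 drops to a single bond. Each product is a tertiary amide: N9 is bonded to the ring carbon C8, to its methyl group and to C5, and C5 is now an acetyl carbonyl carbon with O7 as its oxygen. The propanoyl or chloro substituent is still on the ring carbon next to C8.

At 1.0 kcal/mol or less a gap counts as too close to call; one set of geometries, from B3LYP-D3(BJ)/def2-SVP, serves both kinds of energy, and the harmonic frequencies come from there too; the zero of both barriers is the reactant at its lowest located minimum; every barrier below is computed at B3LYP-D3(BJ)/def2-SVP in the gas phase; zero-point-corrected means that the zero-point energy of the harmonic vibrations is added to the electronic energy.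

The propanoyl member's barrier stands at 33.7 kcal/mol and the chloro member's at 38.9 kcal/mol in electronic energy: the propanoyl member has the lower barrier, by 5.2 kcal/mol.

In the zero-point-corrected energy the barrier is 33.0 kcal/mol for the propanoyl member and 37.5 kcal/mol for the chloro member: the propanoyl member has the lower barrier, by 4.5 kcal/mol.

Between electronic energy and the zero-point-corrected energy the two barriers move by -0.7 kcal/mol (the propanoyl member) and -1.4 kcal/mol (the chloro member); the gap, the chloro member's barrier less the propanoyl member's, goes from +5.2 kcal/mol to +4.5 kcal/mol: a move of 0.7 kcal/mol.

Among 178 counted pairs that 132 reactions of the class form, the sizes of the moves have these medians: 1.6 kcal/mol for a barrier, 0.2 kcal/mol for a gap; for eight of ten gaps the move is 0.3 kcal/mol or less; of the 99 pairs whose gap is called in electronic energy, the order in the zero-point-corrected energy is the same in 86, the reverse in none and too close to call in 13; this pair is one of those counted.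

Should a further pair of this class come up, the gap in the zero-point-corrected energy is usually found within 0.3 kcal/mol of the gap in electronic energy; a barrier by itself moves by 1.6 kcal/mol in the median, at least twice as far as a gap (0.2 kcal/mol); these numbers leave aside how near the harmonic treatment comes to the truth.

This pair's gap moves by 0.7 kcal/mol, beyond the allowance of 0.3 kcal/mol; the pair's order holds: the propanoyl member has the lower barrier in electronic energy and in the zero-point-corrected energy.

How often such an estimate holds was counted on some computed cases of the class; for further cases it may hold less often.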